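I begin with the ring of six atoms in which the bonds change. I write the step down before anything else: `CS[C:2]([O:7][CH2:9][C:1](c1ccccn1)=[CH2:5])=[S:6]>>CS[C:2](=[O:7])[S:6][CH2:5][C:1](c1ccccn1)=[CH2:9]`. Now I walk round the ring. S6 is double-bonded to C2. C2 is bonded to O7. O7 is bonded to C9. C9 is bonded to C1. C1 is double-bonded to C5. S6 and C5 are the two ends of this chain, and they have no bond yet.

I read the changes off the two sides. S6-C5 forms. O7-C9 breaks. C2-O7 rises to a double bond. S6-C2 drops to a single bond. C9-C1 rises to a double bond. C1-C5 drops to a single bond. The pyridine ring on C1 and the sulfur-bound methyl group on C2 stand outside the ring of change.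

The step drawn here, read from left to right, is a concerted [3,3] rearrangement of an O-allylic thiono compound to the S-allylic thiolo compound. At the saddle point the six atoms lie in a boat.

I have questions now. How high is the barrier? From which starting point do I count it? What happens to the number when I keep the geometries and change the level? Does a continuum solvent move it? Where does the step end?

I need an energy, and I fix the terms for it. The level is ωB97M-V/def2-TZVP//B3LYP-D3(BJ)/def2-SVP in the gas phase and the energies are given in electronic energy, unless something else is named; a barrier is counted from the reactant at its lowest located minimum. For this saddle point the calculation gives a 27.8 kcal/mol barrier in electronic energy above the reactant at its lowest located minimum at ωB97M-V/def2-TZVP//B3LYP-D3(BJ)/def2-SVP in the gas phase.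

Next I look at the zero. This is one molecule, and there is no second partner to separate from it. The path does have a minimum of its own at the reactant end. Counted from there, the same saddle point carries a 27.5 kcal/mol barrier in electronic energy above the minimum at the reactant end of the path at ωB97M-V/def2-TZVP//B3LYP-D3(BJ)/def2-SVP in the gas phase.

Now I hold the structures still and change the level. Across the levels, the barrier in electronic energy above the reactant at its lowest located minimum in the gas phase, always with the saddle point and the minima on both sides as optimised at B3LYP-D3(BJ)/def2-SVP, comes to 22.0 kcal/mol at B3LYP-D3(BJ)/def2-SVP, 24.5 kcal/mol at B3LYP/6-31G(d), 28.7 kcal/mol at M06-2X/def2-TZVP, 28.1 kcal/mol at ωB97X-D/def2-TZVP and 27.8 kcal/mol at ωB97M-V/def2-TZVP.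

I set each one against the level of the geometries. In electronic energy in the gas phase, the change from B3LYP-D3(BJ)/def2-SVP to B3LYP/6-31G(d)//B3LYP-D3(BJ)/def2-SVP raises the barrier, counted from the reactant at its lowest located minimum, by 2.5 kcal/mol. Next, in electronic energy in the gas phase, the change from B3LYP-D3(BJ)/def2-SVP to M06-2X/def2-TZVP//B3LYP-D3(BJ)/def2-SVP raises the barrier, counted from the reactant at its lowest located minimum, by 6.7 kcal/mol. Then, in electronic energy in the gas phase, the change from B3LYP-D3(BJ)/def2-SVP to ωB97X-D/def2-TZVP//B3LYP-D3(BJ)/def2-SVP raises the barrier, counted from the reactant at its lowest located minimum, by 6.1 kcal/mol.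

The medium comes last. I take two solvents in turn, each with two continuum models. For the first solvent, going from the gas phase to a conductor-like polarizable continuum model of toluene at B3LYP-D3(BJ)/def2-SVP, in electronic energy, moves the barrier, counted from the reactant at its lowest located minimum, by 0.5 kcal/mol, which counts as about the same. With its other model, going from the gas phase to the SMD (solvation model based on density) continuum model of toluene at B3LYP-D3(BJ)/def2-SVP, in electronic energy, moves the barrier, counted from the reactant at its lowest located minimum, by 0.6 kcal/mol, which counts as about the same. For the second solvent, going from the gas phase to a conductor-like polarizable continuum model of acetonitrile at B3LYP-D3(BJ)/def2-SVP, in electronic energy, moves the barrier, counted from the reactant at its lowest located minimum, by 0.9 kcal/mol, which counts as about the same. With its other model, going from the gas phase to the SMD (solvation model based on density) continuum model of acetonitrile at B3LYP-D3(BJ)/def2-SVP, in electronic energy, lowers the barrier, counted from the reactant at its lowest located minimum, by 1.1 kcal/mol.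

Where does the step lead? The product has O7 double-bonded to C2, S6 bonded to C5, and a double bond between C1 and C9. I note a reaction energy of -13.3 kcal/mol in electronic energy between the minima at the two ends of the path at B3LYP-D3(BJ)/def2-SVP in the gas phase. I end on a reaction energy of -14.3 kcal/mol in electronic energy between the minima at the two ends of the path at ωB97M-V/def2-TZVP//B3LYP-D3(BJ)/def2-SVP in the gas phase.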